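The bonds to make and break can be read off the drawing `O=[N+]([O-])c1ccc([C:8](=[S:6])[O:3][c:2]2ccccc2)cc1>>O=[N+]([O-])c1ccc([C:8]([S:6][c:2]2ccccc2)=[O:3])cc1`: C2-S6 forms and C2-O3 breaks. C2 is a ring carbon of the phenyl group. O3 and S6 both stay on C8, where O3-C8 rises to a double bond and C8-S6 drops to a single bond. C8 also carries a benzene ring with a nitro group at the opposite ring position. The step drawn here, read from left to right, is a 1,3 shift of an aryl group from oxygen to sulfur in O-aryl thiono compounds.

The saddle point between these two structures and the minima on both sides were optimised at B3LYP-D3(BJ)/def2-SVP, and each other level in this account is a single point on those geometries. What does each of those levels do to the barrier? What barrier does each one give, and what reaction energy? Unless the sentence names something else, read every energy as electronic energy at B3LYP-D3(BJ)/def2-SVP in the gas phase and every barrier as measured from the reactant at its lowest located minimum.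

Two of the other levels belong to the family of the geometry's own level, and they come up first. With the basis set kept, going from B3LYP-D3(BJ)/def2-SVP to B3LYP/def2-SVP//B3LYP-D3(BJ)/def2-SVP, in electronic energy in the gas phase, moves the barrier, counted from the reactant at its lowest located minimum, by 0.3 kcal/mol: the two values count as about the same. With the basis set changed, going from B3LYP-D3(BJ)/def2-SVP to B3LYP-D3(BJ)/6-31G(d)//B3LYP-D3(BJ)/def2-SVP, in electronic energy in the gas phase, moves the barrier, counted from the reactant at its lowest located minimum, by 0.9 kcal/mol: the two values count as about the same. A second family of levels comes next. On the basis set of the geometry's own level, going from B3LYP-D3(BJ)/def2-SVP to ωB97X-D/def2-SVP//B3LYP-D3(BJ)/def2-SVP, in electronic energy in the gas phase, raises the barrier, counted from the reactant at its lowest located minimum, by 4.3 kcal/mol. In that family with a third basis set, going from B3LYP-D3(BJ)/def2-SVP to ωB97X-D/6-311+G(d,p)//B3LYP-D3(BJ)/def2-SVP, in electronic energy in the gas phase, raises the barrier, counted from the reactant at its lowest located minimum, by 1.7 kcal/mol. A third family comes at the end. On that third basis set, going from B3LYP-D3(BJ)/def2-SVP to M06-2X/6-311+G(d,p)//B3LYP-D3(BJ)/def2-SVP, in electronic energy in the gas phase, raises the barrier, counted from the reactant at its lowest located minimum, by 3.9 kcal/mol.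

Now the barriers themselves, in that order, for breaking C2-O3 and forming C2-S6. The reference value is a barrier of 42.7 kcal/mol at B3LYP-D3(BJ)/def2-SVP in the gas phase, in electronic energy, above the reactant at its lowest located minimum. The climb comes out as a barrier of 43.0 kcal/mol at B3LYP/def2-SVP//B3LYP-D3(BJ)/def2-SVP in the gas phase, in electronic energy, above the reactant at its lowest located minimum. Next comes a barrier of 41.8 kcal/mol at B3LYP-D3(BJ)/6-31G(d)//B3LYP-D3(BJ)/def2-SVP in the gas phase, in electronic energy, above the reactant at its lowest located minimum. The second family opens with a barrier of 47.0 kcal/mol at ωB97X-D/def2-SVP//B3LYP-D3(BJ)/def2-SVP in the gas phase, in electronic energy, above the reactant at its lowest located minimum. Its other entry is a barrier of 44.4 kcal/mol at ωB97X-D/6-311+G(d,p)//B3LYP-D3(BJ)/def2-SVP in the gas phase, in electronic energy, above the reactant at its lowest located minimum. The series ends with a barrier of 46.6 kcal/mol at M06-2X/6-311+G(d,p)//B3LYP-D3(BJ)/def2-SVP in the gas phase, in electronic energy, above the reactant at its lowest located minimum.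

What separates the two ends of the path, with C2 on O3 at one end and on S6 at the other? The reference value here is a -8.8 kcal/mol reaction energy at B3LYP-D3(BJ)/def2-SVP in the gas phase, in electronic energy, between the reactant and the product, each at its lowest located minimum. Beside it stands a -8.6 kcal/mol reaction energy at B3LYP/def2-SVP//B3LYP-D3(BJ)/def2-SVP in the gas phase, in electronic energy, between the reactant and the product, each at its lowest located minimum. Next comes a -8.7 kcal/mol reaction energy at B3LYP-D3(BJ)/6-31G(d)//B3LYP-D3(BJ)/def2-SVP in the gas phase, in electronic energy, between the reactant and the product, each at its lowest located minimum. The second family opens with a -8.7 kcal/mol reaction energy at ωB97X-D/def2-SVP//B3LYP-D3(BJ)/def2-SVP in the gas phase, in electronic energy, between the reactant and the product, each at its lowest located minimum. Its other entry is a -10.7 kcal/mol reaction energy at ωB97X-D/6-311+G(d,p)//B3LYP-D3(BJ)/def2-SVP in the gas phase, in electronic energy, between the reactant and the product, each at its lowest located minimum. The series ends with a -9.2 kcal/mol reaction energy at M06-2X/6-311+G(d,p)//B3LYP-D3(BJ)/def2-SVP in the gas phase, in electronic energy, between the reactant and the product, each at its lowest located minimum.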